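`CC(C)[C@H:3]([CH:8]=[CH2:1])[N+:7](C)(C)[O-:2]>>CC(C)/[CH:3]=[CH:8]/[CH2:1][O:2][N:7](C)C`

`CCOC(=O)[C@@H:3]([CH:8]=[CH2:1])[N+:7](C)(C)[O-:2]>>CCOC(=O)/[CH:3]=[CH:8]/[CH2:1][O:2][N:7](C)C`

The two reactions drawn here belong to one class: read from left to right, each is a [2,3]-Meisenheimer rearrangement of an allylic amine oxide.

Both molecules share one core: an amine oxide in which N7 carries two methyl groups, a formal positive charge and the oxygen O2, which bears the formal negative charge. The third carbon on N7 is C3, a stereocentre bonded to one hydrogen, to N7, to the vinyl carbon C8 and to the varied group. C8 is double-bonded to the terminal methylene carbon C1. In both reactions, C1-O2 forms and C3-N7 breaks in the same step. C1-C8 drops to a single bond, and C8-C3 rises to a double bond. The changed group stands on C3, an atom at which a bond breaks: the isopropyl member has an isopropyl group, attached through its methine carbon, and the ethoxycarbonyl member has an ethoxycarbonyl group, attached through its carbonyl carbon. This group stays attached to C3 in the product. Both products are open-chain molecules in which O2 links C1 to N7, N7 is a neutral nitrogen bearing its two methyl groups, and the C8-C3 double bond is drawn trans.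

The two barriers have the same kind of zero: the reactant at its lowest located minimum; two barriers that lie 1.0 kcal/mol or less apart count as too close to call; one set of geometries, from the gas phase, serves both media; the numbers compared are electronic energies at B3LYP-D3(BJ)/def2-SVP.

In the gas phase, the isopropyl member has a barrier of 10.8 kcal/mol and the ethoxycarbonyl member one of 3.2 kcal/mol: the ethoxycarbonyl member has the lower barrier, by 7.6 kcal/mol.

For the isopropyl member the barrier in a conductor-like polarizable continuum model of acetonitrile is 13.9 kcal/mol, for the ethoxycarbonyl member it is 6.8 kcal/mol: the ethoxycarbonyl member has the lower barrier, by 7.1 kcal/mol.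

With the change of medium the isopropyl member's barrier moves by +3.1 kcal/mol and the ethoxycarbonyl member's by +3.6 kcal/mol; with its sign, as the ethoxycarbonyl member's barrier less the isopropyl member's, the gap reads -7.6 kcal/mol and then -7.1 kcal/mol: a move of 0.5 kcal/mol.

Among 128 counted pairs that 81 reactions of the class form, by size, the median move is 4.5 kcal/mol for a barrier and 0.8 kcal/mol for a gap, and eight gaps of ten move by 1.3 kcal/mol or less; taken over the 64 pairs whose gap is called in the gas phase: the same order in the conductor-like model of acetonitrile in 56, the other order in none, too close to call in 8; the class's count takes in this pair too.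

With a further pair of the class in view, the gap in the conductor-like model of acetonitrile is estimated as the gap in the gas phase, plus or minus 1.3 kcal/mol in eight cases of ten; a single barrier is another matter: its median move, 4.5 kcal/mol, is at least twice the gap's, 0.8 kcal/mol; what is counted is what the change of medium does to a pair's gap, not the error of the continuum model.

Worked on this pair: a move of 0.5 kcal/mol, within the allowance of 1.3 kcal/mol; and the order stands: the lower barrier is the ethoxycarbonyl member's in the gas phase and in the conductor-like model of acetonitrile.

How often such an estimate holds was counted on some computed cases of the class; for further cases it may hold less often.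

On the same geometries the more reliable ωB97M-V/def2-TZVP gives gas-phase barriers of 20.1 kcal/mol for the isopropyl member and 12.1 kcal/mol for the ethoxycarbonyl member.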